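Let us start with what is drawn. The reactant `C=[C:5]1[C:6](=O)[C:7](C)(C)[C:4]1(C)C` is a four-membered carbon ring. C5 carries an exocyclic methylene group, its neighbour C6 is the carbonyl carbon, and C7 and C4 each carry two methyl groups. With labels it is `C=[C:5]1[C:6](=O)[C:7](C)(C)[C:4]1(C)C`. The products are the alkene `C[C:7](C)=[C:4](C)C` and the cumulated ketene `C=[C:5]=[C:6]=O`. To get there, C7-C6 breaks and C4-C5 breaks. C7-C4 rises to a double bond, and C6-C5 rises to a double bond. No new bond is made between atoms that were apart.

What would one say from the drawing alone? A forecaster reasoned that the two cleavages are not equivalent. It reasoned that a stretching C4-C5 should leave C5 with allylic support from the methylene group (a mistake, since C5 is vinylic and gets no such support), and that C4 should become a stabilised tertiary centre. It argued from ketene cycloadditions, where the bond to the central ketene carbon was thought to be made first, that in the reverse direction C4-C5 should lengthen first and C7-C6 should follow. The forecaster judged the fragmentation to be endothermic and expected a late transition state. It expected the second cleavage to finish beyond the saddle point, and so the path should run in two stages through one transition state. The four methyl groups should, in the forecaster's view, weaken the ring and stabilise the emerging alkene, and the barrier was expected to benefit from both.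

Now we walk the path. Two conventions go up on the board. For the energies, energies are given in electronic energy at B3LYP-D3(BJ)/def2-SVP in the gas phase, unless something else is named, and a barrier is counted from the minimum at the reactant end of the path. For the bonds, bond orders are Wiberg bond orders in the IAO basis.

We look at the two ring bonds side by side at a point on the reactant side of the stretch: at 25% of the stretch of the path in which the bonds change the electronic energy at B3LYP-D3(BJ)/def2-SVP in the gas phase is 42.1 kcal/mol above the minimum at the reactant end of the path, with C7-C6 at 1.57 Å (bond order 0.86), C4-C5 at 2.03 Å (0.67).

Next we ask where the top of the path sits. On the location of the saddle point, the blind forecast that the transition state would be late holds: judged by how far the bond changes have come, the transition state is late. The climb comes out in the calculation as a barrier of 55.1 kcal/mol in electronic energy above the minimum at the reactant end of the path at B3LYP-D3(BJ)/def2-SVP in the gas phase. On the same geometries the second method gives a barrier of 60.0 kcal/mol in electronic energy above the minimum at the reactant end of the path at ωB97M-V/def2-TZVP//B3LYP-D3(BJ)/def2-SVP in the gas phase. Set against the height, the blind forecast of 42.0 kcal/mol for the barrier in electronic energy above the minimum at the reactant end of the path at B3LYP-D3(BJ)/def2-SVP in the gas phase was 13.1 kcal/mol too low.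

Beyond the saddle point we look at the same two bonds again, with an eye on C7-C6 in particular: at 74% of the stretch of the path in which the bonds change the electronic energy at B3LYP-D3(BJ)/def2-SVP in the gas phase is 53.3 kcal/mol above the minimum at the reactant end of the path, with C7-C6 at 2.01 Å (bond order 0.34), C4-C5 at 2.60 Å (0.11).

Which of the two ring bonds goes first? The blind forecast that C4-C5 would change before C7-C6 along the path holds: along the path C7-C6 lags behind C4-C5.

That leaves the question of how many stages the path has, and here the forecast that the path would run in two stages does not hold: the path has a single stage.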